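`C[C-:3]=[N+:9]=[CH2:6].N[C:1]#[CH:8]`

Student: How high is the barrier of this ring closure, and how does the number move when the level of theory changes?

Tutor: Begin with the bonds. Two new bonds are needed: C1-C3 forms and C6-C8 forms. The first joins the amino-bearing carbon C1 of the alkyne `[CH:8]#[C:1]N` to C3, the carbon of `[CH2:6]=[N+:9]=[C-:3]C` that carries the methyl group and the formal negative charge. The second joins the alkyne's terminal carbon C8 to the methylene carbon C6. Between C3 and C6 stands N9, drawn with the formal positive charge. In the alkyne, C1-C8 is drawn as a triple bond and appears in the product `C[C:3]1=[N:9][CH2:6][CH:8]=[C:1]1N` as a double bond. C6-N9 drops to a single bond. No bond breaks outright. At the saddle point the reacting atoms C1, C3, N9, C6 and C8 form a ring of five atoms.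

Now to your question about energy. A word on conventions comes before any number: what follows is electronic energy at B3LYP-D3(BJ)/def2-SVP in the gas phase wherever nothing else is named, with each barrier counted from the separated molecules. The saddle point and the minima on both sides were optimised at that level, and every other level enters as a single point on those geometries. How high is the climb at the geometry's own level? The calculation gives a barrier of 6.0 kcal/mol in electronic energy above the separated molecules at B3LYP-D3(BJ)/def2-SVP in the gas phase.

What does a change of functional and basis set do to this saddle point? Take one functional after another. With the next functional the calculation gives a barrier of 8.5 kcal/mol in electronic energy above the separated molecules at M06-2X/def2-TZVP//B3LYP-D3(BJ)/def2-SVP in the gas phase. Against the geometry's own level, going from B3LYP-D3(BJ)/def2-SVP to M06-2X/def2-TZVP//B3LYP-D3(BJ)/def2-SVP, in electronic energy in the gas phase, raises the barrier, counted from the separated molecules, by 2.5 kcal/mol. And the remaining functional? There the calculation gives a barrier of 8.2 kcal/mol in electronic energy above the separated molecules at ωB97M-V/def2-TZVP//B3LYP-D3(BJ)/def2-SVP in the gas phase. As for its shift, going from B3LYP-D3(BJ)/def2-SVP to ωB97M-V/def2-TZVP//B3LYP-D3(BJ)/def2-SVP, in electronic energy in the gas phase, raises the barrier, counted from the separated molecules, by 2.1 kcal/mol.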